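Which carbon of this alkyne ends up bonded to sulfur, and how can we reason toward an answer from the two structures?

Let us begin with the fork. Both paths start from the same two molecules. One is `Br[C:8]#[CH:4]`, where C8 carries the bromine and C4 carries a hydrogen, with a triple bond between them. The other is `C[S:6][OH:9]`, where S6 carries a methyl group and O9, and O9 carries H9. What differs between the paths is which alkyne carbon meets sulfur and which meets the hydrogen.

One path is drawn as `Br[C:8]#[CH:4].C[S:6][OH:9]>>C[S@:6](/[CH:4]=[CH:8]/Br)=[O:9]`. Here C4-S6 forms, C8-H9 forms and O9-H9 breaks, all in the same step, and the product `C[S@@:6](=[O:9])/[CH:4]=[CH:8]/Br` has sulfur on C4, with bromine and the new hydrogen on C8. The rival path is drawn as `Br[C:8]#[CH:4].C[S:6][OH:9]>>C[S@@:6]([C:8](Br)=[CH2:4])=[O:9]`. Here C8-S6 forms, C4-H9 forms and O9-H9 breaks in the same step, and the product `[CH2:4]=[C:8](Br)[S@:6](C)=[O:9]` has sulfur and bromine on C8, with C4 as a methylene end. In both products S6 keeps its methyl group and is joined to O9 by a double bond, and C4-C8 has dropped from a triple to a double bond.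

Three questions stand open. How far have the changing bonds come at each transition state? How high is each barrier? What differs between the two transition states?

Take the bonds. By bond order is meant the Wiberg bond order in the IAO basis, by charge the IAO charge, at B3LYP-D3(BJ)/def2-SVP. On the path that puts sulfur on C4, C4-S6 stands at 43% of its change in bond order at the transition state of the sulfur at less substituted carbon path, and C8-H9 stands at 28% of its change in bond order. Comparing the bonds there, at the transition state of the sulfur at less substituted carbon path, C4-S6 is further along than C8-H9, and at the transition state of the sulfur at less substituted carbon path, C4-S6 is further along than O9-H9. The hydrogen in transit has two bonds to compare: at the transition state of the sulfur at less substituted carbon path, O9-H9 and C8-H9 are about equally far along.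

Now the path that puts sulfur on C8. In its transition state, C8-S6 stands at 43% of its change in bond order at the transition state of the sulfur at more substituted carbon path, and C4-H9 stands at 24% of its change in bond order. Set against each other, at the transition state of the sulfur at more substituted carbon path, C4-H9 is less advanced than C8-S6, and C8-S6 is further along than O9-H9 at the transition state of the sulfur at more substituted carbon path. For the hydrogen in transit, O9-H9 and C4-H9 are about equally far along at the transition state of the sulfur at more substituted carbon path.

With both transition states described, the question turns to their heights. Unless something else is named, barriers are counted from the separated molecules and given in electronic energy, in the gas phase, at ωB97M-V/def2-TZVP//B3LYP-D3(BJ)/def2-SVP. Setting the two paths side by side, from the sulfur at less substituted carbon path to the sulfur at more substituted carbon path the barrier in electronic energy above the separated molecules at ωB97M-V/def2-TZVP//B3LYP-D3(BJ)/def2-SVP in the gas phase goes down by 2.3 kcal/mol, from 12.4 kcal/mol to 10.1 kcal/mol. The sulfur at more substituted carbon path is favoured over the sulfur at less substituted carbon path, of the paths computed.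

What, then, do the two transition states share, and where do they part? Start with the shared features. The transition state is early in both paths, and the two paths are about the same in the share of its change in bond order that O9-H9 has made, the charge on S6, the charge on O9 and the charge on H9, all at the transition state. The alkyne carbons are the place to look next. Where the hydrogen is arriving and where the sulfur is arriving, the calculation has -0.30 e on C8 at the transition state of the sulfur at less substituted carbon path and -0.21 e on C4. The same two roles on the rival path carry -0.35 e on C4 at the transition state of the sulfur at more substituted carbon path and -0.17 e on C8.

And the two products, set against the starting molecules? The reaction energy in electronic energy between the separate, relaxed molecules of the two sides at ωB97M-V/def2-TZVP//B3LYP-D3(BJ)/def2-SVP in the gas phase on the sulfur at less substituted carbon path, -37.3 kcal/mol, and that on the sulfur at more substituted carbon path, -38.1 kcal/mol, are about the same.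

A last check concerns the level itself: the barrier in electronic energy above the separated molecules at B3LYP-D3(BJ)/def2-SVP in the gas phase on the sulfur at less substituted carbon path, 6.2 kcal/mol, is higher than that on the sulfur at more substituted carbon path, 4.1 kcal/mol.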